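`C=[C:2]1C[C:6](C)=[C:9](O)[NH:3]1`

A hydroxyl group sits on C9, a methyl group on C6, one hydrogen on N3 and a doubly bonded methylene on C2: these are the groups at the reacting atoms of `C=[C:2]1C[C:6](C)=[C:9](O)[NH:3]1>>[H]/[N:3]=[C:9](\O)[C@:6]1(C)C[C:2]1=C`. Its class: steps of two public data sets, computed anew, in which bonds between the same elements form, break and change their order in the same pattern.

What is the reactant? It is a five-membered ring made of C2, a ring methylene, C6, C9 and N3. The ring methylene links C2 to C6. N3 is bonded to both C2 and C9. A ring double bond joins C6 and C9, so the methyl group and the hydroxyl group stand on its two ends. The other carbon-carbon double bond lies outside the ring, at C2, and N3 is bonded to one end of each double bond.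

Which bonds change? C2-C6 forms, across the ring methylene. N3-C2 breaks, and the five-membered ring opens there. N3-C9 rises to a double bond. C9-C6 drops to a single bond. No hydrogen changes its atom: the one on N3 stays on N3, and the hydroxyl group stays whole on C9.

What do the reacting atoms make at the saddle point? C2, C6, C9 and N3 form a ring of four atoms there.

What is new in the product? A three-membered carbon ring now stands, made of C2, C6 and the former ring methylene, with the outer double bond still on C2. C6 is drawn as a stereocentre bearing the methyl group and C9. Outside the ring, C9 bears the hydroxyl group and a double bond to N3, which keeps its hydrogen.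

Barriers from the minimum at the reactant end of the path, in electronic energy, in the gas phase, on geometries optimised at B3LYP-D3(BJ)/def2-SVP. Between M06-2X/def2-TZVP and ωB97M-V/def2-TZVP this step's barrier moves by -0.6 kcal/mol: from 78.7 kcal/mol to 78.1 kcal/mol. Over 196 steps of the class, computed alike, that change has a median of -1.6 kcal/mol; its middle eight tenths run from -2.2 kcal/mol to 0.0 kcal/mol: this step lies inside that span. Add the class's median to a barrier at M06-2X/def2-TZVP: in eight of ten or more of these steps the sum lay within 1.6 kcal/mol of the barrier at ωB97M-V/def2-TZVP; on a next step of the class allow for as much. On this step itself 78.7 kcal/mol with the median added gives 77.1 kcal/mol, 1.0 kcal/mol from the 78.1 kcal/mol at ωB97M-V/def2-TZVP: within that allowance; without the median added the miss is 0.6 kcal/mol; this step is itself among the 196 steps counted.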